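Let us start with what the board shows. In `O=[C:9]=[CH:2]F` a fluorine sits on C2, and C2 is joined by a double bond to C9, which also carries a doubly bonded oxygen. In `COC[CH:3]=[O:5]` the aldehyde carbon C3 holds a double bond to O5, and next to C3 stands a methylene group that bears the methoxy group. The product `COC[C@H:3]1[O:5][C:9](=O)[C@@H:2]1F` has a ring of four atoms. The fluorine stays on C2, the methylene group stays on C3, and C9 keeps its other oxygen as a carbonyl. Two bonds form, C2-C3 and C9-O5. C2-C9 drops to a single bond, and C3-O5 drops to a single bond.

So what should happen when these two partners meet? The forecaster reasoned that C9 would be strongly electrophilic on account of its oxygen. The fluorine on C2 should sharpen that by withdrawing electrons. The forecaster thought that O5 would be the nucleophilic end of its partner, and that O5 should reach toward C9 first. That contact should build up separated charges, negative on the oxygen of C9 and positive on C3. The forecaster expected C3 to swing onto C2 only once that contact had progressed. It reasoned that attack at C9 would make C2 nucleophilic. The forecaster pictured one transition state with a pronounced lag between the two bond formations. Such a lag would make a path in two stages. The forecaster judged that the saddle would lie in the middle of the path. The carbon-oxygen bond should be partly made there, and the carbon-carbon bond should still be long. As for the height, the forecaster reasoned that the closure would have to pay for bending the partner with the fluorine. The aldehyde would also have to give up part of its carbonyl double bond, and a ring would have to be assembled. The fluorine should lower that bill relative to a plain partner.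

Now we turn to the calculation, and we fix our terms: energies are given in electronic energy at B3LYP-D3(BJ)/def2-SVP in the gas phase, unless something else is named, and a barrier is counted from the complex of the two partners. By bond order is meant the Wiberg bond order in the IAO basis.

We put our fingers on the two new contacts, C2-C3 and C9-O5, at the low end of the stretch. At 1% of the stretch of the path in which the bonds change the electronic energy at B3LYP-D3(BJ)/def2-SVP in the gas phase is 9.5 kcal/mol above the complex of the two partners, with C2-C3 at 2.70 Å (bond order 0.05), C9-O5 at 2.21 Å (0.11).

Where on this stretch do we find the saddle? The transition state comes at 26% of the stretch of the path in which the bonds change. The blind forecast that the transition state would be central does not hold: judged by how far the bond changes have come, the transition state is early.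

How high does the saddle stand? The calculation gives a 14.8 kcal/mol barrier in electronic energy above the complex of the two partners at B3LYP-D3(BJ)/def2-SVP in the gas phase. Right beside it we write a 16.7 kcal/mol barrier in electronic energy above the complex of the two partners at ωB97M-V/def2-TZVP//B3LYP-D3(BJ)/def2-SVP in the gas phase. The blind forecast of 27.0 kcal/mol for the barrier in electronic energy above the complex of the two partners at B3LYP-D3(BJ)/def2-SVP in the gas phase came out 12.2 kcal/mol too high.

Do the two new bonds change together or one after the other? The blind forecast that C9-O5 would change before C2-C3 along the path has the numbers leaning for it: they put C9-O5 ahead, though not by enough on every measure for a firm call. For the course of the whole path, the forecast that the path would run in two stages does not hold: the path runs in one stage.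

Now we walk on to the product end and look at the same two bonds once more. At 98% of the stretch of the path in which the bonds change the electronic energy at B3LYP-D3(BJ)/def2-SVP in the gas phase is 24.5 kcal/mol below the complex of the two partners, with C2-C3 at 1.60 Å (bond order 0.92), C9-O5 at 1.38 Å (0.98).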